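`CC(C)(C)/[CH:4]=[CH:5]/[CH2:8][SiH:2](C)C>>CC(C)(C)[C@H:4]([SiH:2](C)C)[CH:5]=[CH2:8]`

`C[SiH:2](C)[CH2:8]/[CH:5]=[CH:4]/c1ccc(Cl)cc1>>C[SiH:2](C)[C@@H:4](c1ccc(Cl)cc1)[CH:5]=[CH2:8]`

The two reactions shown share their class: either one, taken from left to right as drawn, is a 1,3-silyl shift of an allylsilane.

The single change between the two drawings is the group on C4: the tert-butyl member has a tert-butyl group there, and the 4-chlorophenyl member has a 4-chlorophenyl group. Reading the left-hand side as a bench chemist reads a starting material, each member is an allylsilane. A dimethylsilyl group, with Si2 as its silicon, stands on the methylene carbon C8. C8 is joined to C5, and a double bond links C5 to C4. On the right-hand side of each reaction the same silyl group stands on C4, and the double bond now runs from C5 to the end carbon C8, which carries two hydrogens. For both members the bond changes are the same. Si2-C4 is a new bond. Si2-C8 is lost. C8-C5 rises to a double bond, and C5-C4 drops to a single bond. The changed group stands directly on C4, an atom whose bonds change, on both sides. On the left-hand side that places it on an alkene carbon, two bonds from C8 and three from Si2. On the right-hand side it shares C4 with Si2.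

For both members the reaction energy is taken between the reactant and the product, each at its lowest located minimum, right-hand side less left-hand side; the structures of reactants and products were optimised once, at B3LYP-D3(BJ)/def2-SVP, and their harmonic frequencies come from that level too; lower means more negative or less positive, and a lower member is named only where the two differ by more than 1.0 kcal/mol; what is compared throughout is the reaction energy at B3LYP-D3(BJ)/def2-SVP in the gas phase; in the zero-point-corrected energy each molecule's electronic energy is raised by the zero-point energy of its harmonic vibrations. The reaction energies in electronic energy are 4.2 kcal/mol (the tert-butyl member) and 5.6 kcal/mol (the 4-chlorophenyl member); the two differ by 1.4 kcal/mol, with the tert-butyl member the lower. In the zero-point-corrected energy the tert-butyl member shows a reaction energy of 4.5 kcal/mol, the 4-chlorophenyl member one of 5.4 kcal/mol; the two differ by 0.9 kcal/mol: too close to call. The difference, the 4-chlorophenyl member's reaction energy less the tert-butyl member's, is what a formal exchange would cost or give: the 4-chlorophenyl member's reaction forwards together with the tert-butyl member's backwards. The tert-butyl member's reaction energy shifts by +0.3 kcal/mol between electronic energy and the zero-point-corrected energy; the 4-chlorophenyl member's shifts by -0.2 kcal/mol: the difference goes from +1.4 kcal/mol to +0.9 kcal/mol, a change of 0.5 kcal/mol. From 183 reactions of this class 241 pairs were formed and counted: one reaction energy shifts by 0.2 kcal/mol and a pair's difference by 0.2 kcal/mol (median sizes); in eight pairs out of ten the difference changes by 0.3 kcal/mol at most; a lower member can be named in electronic energy in 133 pairs: in the zero-point-corrected energy the same member is lower in 120, the other in none, and the call is too close in 13; this pair was itself counted. For one more pair from the class, estimate the difference in the zero-point-corrected energy by the one in electronic energy; eight times out of ten the two lie within 0.3 kcal/mol; in 120 of the 133 ranked pairs the lower member stays the same; for a single reaction energy the median shift, 0.2 kcal/mol, is not above the 0.2 kcal/mol by which a difference changes; the 0.3 kcal/mol reflects how the differences scatter, not how accurate the harmonic treatment is. In this pair the difference changes by 0.5 kcal/mol, outside the rule's 0.3 kcal/mol; in electronic energy the lower reaction energy belongs to the tert-butyl member; in the zero-point-corrected energy the call is too close.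

How often such an estimate holds was counted on some computed cases of the class; for further cases it may hold less often.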